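The frontier orbital energies of the two molecules in `O=[C:3]=[C:5](c1ccco1)c1ccco1.CO[C:8]#[CH:7]>>CO[C:8]1=[CH:7][C:5](c2ccco2)(c2ccco2)[C:3]1=O` open the analysis. Here partner A is `O=[C:3]=[C:5](c1ccco1)c1ccco1`, which bears C3 and C5, and partner B is `[CH:7]#[C:8]OC`, which bears C7 and C8. As drawn, from left to right, this step is a [2+2] cycloaddition of a ketene with an alkyne to a cyclobutenone. Partner A has the HOMO of partner A at -5.4 eV at B3LYP-D3(BJ)/def2-SVP and the LUMO of partner A at -1.5 eV at B3LYP-D3(BJ)/def2-SVP. Partner B has the HOMO of partner B at -6.6 eV at B3LYP-D3(BJ)/def2-SVP and the LUMO of partner B at 1.3 eV at B3LYP-D3(BJ)/def2-SVP. Which pairing of a filled with an empty orbital lies closer in energy? The gap from the HOMO of partner B to the LUMO of partner A at B3LYP-D3(BJ)/def2-SVP, 5.1 eV, is smaller than the gap from the HOMO of partner A to the LUMO of partner B at B3LYP-D3(BJ)/def2-SVP, 6.7 eV.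

The structures show what has to happen. C3 is the central ketene carbon, joined by double bonds to oxygen and to C5, and C5 carries two furan rings. In partner B, C8 bears the methoxy group and C7 bears a hydrogen. Two bonds form, C5-C7 and C3-C8, and the product is drawn with a four-membered ring. In the drawing, C5-C3 drops to a single bond, and C8-C7, a triple bond in partner B, appears as a double bond in the product. Do the two new bonds grow in step, or does one run ahead? Which partner gives electrons on the way to the saddle point?

The optimised transition state has a single imaginary frequency of 357i cm-1 and lengths of 2.78 Å for C5-C7 and 1.79 Å for C3-C8 at the transition state. In what follows, by bond order is meant the Wiberg bond order in the IAO basis, by charge the IAO charge, at B3LYP-D3(BJ)/def2-SVP. At the transition state, C3-C8 is further along than C5-C7, with C3-C8 with a bond order of 0.49 at the transition state and C5-C7 with a bond order of 0.10. The motion along the imaginary mode tells the same bonds apart: C3-C8 makes up 100% of the stretching of the two forming bonds in the imaginary mode. As for the electrons, partner B has given up 0.26 e of charge at the transition state. Where on the path does this point lie? The two forming bonds have made 29% of their change in bond order on average at the transition state, and the transition state is early.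

How high is the climb to this point? Unless something else is named, barriers are counted from the separated molecules and given in free energy (harmonic, 1 M), in the gas phase, at ωB97M-V/def2-TZVP//B3LYP-D3(BJ)/def2-SVP. The calculation gives a barrier of 32.4 kcal/mol above the separated molecules, in free energy (harmonic, 1 M) at ωB97M-V/def2-TZVP//B3LYP-D3(BJ)/def2-SVP in the gas phase. What does it cost to bend each partner into shape? The 26.3 kcal/mol of electronic energy to distort partner A, the 7.4 kcal/mol of electronic energy to distort partner B and the electronic interaction energy of -19.9 kcal/mol between them add up to the barrier of 13.8 kcal/mol in electronic energy above the separated molecules at B3LYP-D3(BJ)/def2-SVP in the gas phase. Where does the step end? The path arrives at a reaction energy that comes to -36.3 kcal/mol between the separate, relaxed molecules of the two sides, in free energy (harmonic, 1 M) at ωB97M-V/def2-TZVP//B3LYP-D3(BJ)/def2-SVP in the gas phase.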